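Read the drawing before believing anything: `c1cc(C(c2ccoc2)=[S:7])co1.C[C:5](=[O:9])[O:2][OH:4]>>c1cc(C(c2ccoc2)=[S:7]=[O:4])co1.C[C:5]([OH:9])=[O:2]`. S7 is doubly bonded to a carbon that carries two furan rings. O4 carries H4 and is bonded to O2, which sits on C5. C5 also bears the methyl group and the carbonyl oxygen O9. The step drawn here, read from left to right, is an oxidation of a thiocarbonyl compound at sulfur to a sulfine (a thiocarbonyl oxide) by a peracid. S7-O4 and H4-O9 form, and O4-H4 and O4-O2 break. O4 and O9 are joined only through O2 and C5, so H4 must cross between them. In the drawn acid, O2 is the carbonyl oxygen and O9 carries the former H4, so O2-C5 rises to a double bond and C5-O9 drops to a single bond.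

From the structures one would expect S7 to act as the nucleophile and attack O4. The forecaster reasoned that the two furan rings should push electron density into the carbon-sulfur pi system. It reasoned that the weak O4-O2 bond should make the peracid a good acceptor. The forecaster expected a low barrier from this pairing. The forecaster argued that a strongly exothermic step should have an early transition state. It expected the cleavage of O4-O2 to be in progress at the saddle point and the shift of H4 from O4 to O9 to come afterward. It reasoned that O9 would become basic only after that cleavage. The forecaster concluded that the path would run in two stages through its one transition state.

For the numbers below, the level is B3LYP-D3(BJ)/def2-SVP in the gas phase and the energies are given in electronic energy, unless something else is named; a barrier is counted from the complex of the two partners. Charges are IAO charges and bond orders are Wiberg bond orders in the IAO basis.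

Take S7 and O4: how far apart do they stand at the opening point? 1% into the stretch of the path in which the bonds change, the electronic energy at B3LYP-D3(BJ)/def2-SVP in the gas phase stands at 8.5 kcal/mol above the complex of the two partners; S7-O4 is 2.56 Å long (bond order 0.09), H4-O9 is 1.84 Å long (0.08), O4-H4 is 0.99 Å long (0.75), O4-O2 is 1.48 Å long (0.89).

Where does the transition state lie? The transition state lies at 35% of the stretch of the path in which the bonds change. The blind forecast that the transition state would be early holds: judged by how far the bond changes have come at the transition state, 24% on average (under 40% early, over 60% late), the transition state is early; the per cent of the stretch says where it lies on the way, which is another measure.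

How high is that saddle point? The calculation gives a barrier of 23.1 kcal/mol in electronic energy above the complex of the two partners at ωB97M-V/def2-TZVP//B3LYP-D3(BJ)/def2-SVP in the gas phase. Beside it stands a barrier of 14.2 kcal/mol in electronic energy above the complex of the two partners at B3LYP-D3(BJ)/def2-SVP in the gas phase. The blind forecast of 10.0 kcal/mol for the barrier in electronic energy above the complex of the two partners at B3LYP-D3(BJ)/def2-SVP in the gas phase was 4.2 kcal/mol too low.

Which has moved further at that saddle point, O4-O2 or O4-H4? O4-O2 is further along than O4-H4 at the transition state, and at the transition state, O4-H4 is less advanced than S7-O4.

What do O4-H4 and H4-O9 show further along the path? 50% into the stretch of the path in which the bonds change, the electronic energy at B3LYP-D3(BJ)/def2-SVP in the gas phase stands at 12.5 kcal/mol above the complex of the two partners; S7-O4 is 2.05 Å long (bond order 0.61), H4-O9 is 1.68 Å long (0.15), O4-H4 is 1.02 Å long (0.71), O4-O2 is 1.96 Å long (0.36). At 50% of that stretch the path is not yet at its end: the energy there lies 57.3 kcal/mol above the minimum at the product end of the path. Next comes a reaction energy in electronic energy between the minima at the two ends of the path at B3LYP-D3(BJ)/def2-SVP in the gas phase that comes to -44.8 kcal/mol.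

And do the bonds change together or one after the other? O4-O2 is half changed at 39% of the stretch of the path in which the bonds change, and S7-O4 is half changed at 48% of that stretch. H4-O9 is half changed at 89% of that stretch, and O4-H4 is half changed at 91% of that stretch. Along the path H4-O9 and O4-H4 change together. The blind forecast that O4-O2 would change before O4-H4 along the path holds: along the path O4-H4 lags behind O4-O2. As for the shape of the path, the forecast that the path would run in two stages does not hold: the path runs in one stage. A basis as small as def2-SVP describes oxidised sulfur poorly. With the geometries unchanged, a better level, ωB97M-V/def2-TZVP, gives this step a reaction energy of -52.9 kcal/mol.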